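What could the forecaster see, and what could it not? It saw the drawn structures, the bonds that change, the level and the medium, and it saw no number of the calculation. The drawing is this: `C[C@:11](Oc1ccccc1)([N@@H+:1](C/C=C/C(=O)Nc1cc2c(Nc3ccc(F)c(Cl)c3)ncnc2s1)CC1COC1)[O-:4].c1[nH:7][c:2](ccc1)=[O:5]>>O=C(Nc1cc2c(s1)ncnc2Nc1cc(Cl)c(cc1)F)/C=C/C[N:1](CC1COC1)[C@:11]([OH:4])(C)Oc1ccccc1.[OH:5][c:2]1[n:7]cccc1`. The step is a proton relay via 2-pyridone which converts a zwitterionic tetrahedral adduct into the neutral one.

What can anyone read off that drawing? In the substrate, C11 bears a methyl group, a phenoxy group, N1 and O4. N1 carries H1 and a positive formal charge, and O4 carries a negative one. In the pyridone, H7 sits on N7, and O5 is double-bonded to C2. Across the arrow, O4-H7 and H1-O5 form, while N1-H1 and N7-H7 break. The drawing is silent on two things: how high the step stands, and where the two hydrogens sit at the saddle point.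

What did the forecaster make of this? The forecaster reasoned that in the gas phase nothing would stabilise the charges of the substrate. It expected their neutralisation to drive the step. The forecaster judged O4 the strongest base present and the ammonium a strong acid. It expected short, strong contacts between the partners in the reactant, and it reasoned that the barrier should therefore stay small. Zero-point and thermal effects should shrink the barrier further.

For the hydrogens, the forecaster pictured two concerted but asynchronous transfers. It reasoned that O4 would pull H7 from N7 first, since that was the main driving force. It expected O5 then to grow basic enough to draw H1 from N1. At the saddle point H7 should sit nearer O4 than N7. H1 should stay nearer N1.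

What has to be known before any energy can be weighed? Where the numbers come from, and how they are counted. The source of both energies and geometries is OrbMol v2, a neural network potential. Gas-phase free energy (low modes treated after Grimme, 298 K, 1 atm) is meant, measured from the starting minimum; at the reactant end the molecules form one complex.

What separates the two sides of the step? The answer is a -2.6 kcal/mol reaction energy, between the path's two minima, where the products remain together as one complex. And how high is the saddle point? The computed step has a barrier of 1.7 kcal/mol. The blind guess of 2.0 kcal/mol for the barrier turned out 0.3 kcal/mol too high. Just one starting arrangement and conformer of the partners was followed.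

How far has each bond changed at that saddle point? A sceptic asks first what such a number means. The bond orders are Wiberg's, by GFN2-xTB. Around H7, the transition state has O4-H7 with a bond order of 0.49 at the saddle and N7-H7 with a bond order of 0.38. Around H1, the same structure has N1-H1 with a bond order of 0.67 and H1-O5 with a bond order of 0.21. Do the bonds between heavier atoms take part as well? Among them, the computation yields C11-O4 with a bond order of 1.14, N1-C11 with a bond order of 0.80 and O5-C2 with a bond order of 1.37.

What about the distances themselves? They need reference values on both sides. The reactant has N1-H1 measuring 1.05 Å in the path's first minimum and an N7-H7 distance of 1.05 Å at the path's start. The product has O4-H7 measuring 0.99 Å at the end of the path and an H1-O5 distance of 1.00 Å at the path's end. Between these two pictures stands the saddle point, and the bonds that break come first. N1-H1 at the saddle, 1.11 Å, is shorter than N7-H7, 1.33 Å. Which distance answers for the oxygen that receives H7? The optimised structure has O4-H7 measuring 1.16 Å in the transition structure. The guess of 1.18 Å for O4-H7 ended up 0.02 Å too long. And for the oxygen that receives H1? The computation finds H1-O5 of length 1.46 Å at the saddle. The guess of 1.42 Å for H1-O5 came out 0.04 Å too short. The potential was trained to match ωB97M-V with def2-TZVPD. The energy of the saddle point was lowered by three tenths of a kcal/mol, a correction fitted to DFT on related steps.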